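Two bonds have to be made in `CC(C)(C)[C:3]([CH:2]=[CH2:1])=[CH2:6].FC(F)[CH:4]=[O:9]>>CC(C)(C)[C:3]1=[CH:2][CH2:1][O:9][C@H:4](C(F)F)[CH2:6]1`: C6-C4 and C1-O9. Nothing is drawn as breaking outright, yet C4-O9 drops to a single bond, C2-C1 drops to a single bond, C6-C3 drops to a single bond, and C3-C2 rises to a double bond. The product carries a six-membered ring of C3, C2, C1, O9, C4 and C6, with the tert-butyl group on C3 and the difluoromethyl group on C4. The step drawn here, read from left to right, is a hetero-Diels-Alder reaction of a diene with a heterodienophile. The saddle point taken here is endo, with the difluoromethyl group as the reference group.

Before trusting any figure for its height, a sceptic must ask what that figure is. Which energy is meant? Counted from where? By which method, and in which medium? The level is ωB97M-V/def2-TZVP//B3LYP-D3(BJ)/def2-SVP in the gas phase, the energies are given in electronic energy and a barrier is counted from the separated molecules, unless something else is named. On those terms the step has a barrier of 16.4 kcal/mol at ωB97M-V/def2-TZVP//B3LYP-D3(BJ)/def2-SVP in the gas phase, in electronic energy, above the separated molecules.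

Is that the height of the saddle point, or one reading of it among several? The first correction to examine is the vibrational one, and it brings a barrier of 18.7 kcal/mol at ωB97M-V/def2-TZVP//B3LYP-D3(BJ)/def2-SVP in the gas phase, in electronic energy with zero-point energy, above the separated molecules. What has to be known next is the enthalpy of activation. The enthalpy of activation is the heat taken up at constant pressure in going from the separated reactants to the transition state. Next comes a barrier of 17.7 kcal/mol at ωB97M-V/def2-TZVP//B3LYP-D3(BJ)/def2-SVP in the gas phase, in enthalpy, above the separated molecules. And if the question concerns free energy? The calculation holds a barrier of 32.8 kcal/mol at ωB97M-V/def2-TZVP//B3LYP-D3(BJ)/def2-SVP in the gas phase, in free energy (harmonic, 1 atm), above the separated molecules. The treatment of the low modes is a choice as well, and the alternative gives a barrier of 33.1 kcal/mol at ωB97M-V/def2-TZVP//B3LYP-D3(BJ)/def2-SVP in the gas phase, in free energy (low modes after Grimme, 1 atm), above the separated molecules. The standard state remains open too. Its other setting brings a barrier of 30.9 kcal/mol at ωB97M-V/def2-TZVP//B3LYP-D3(BJ)/def2-SVP in the gas phase, in free energy (harmonic, 1 M), above the separated molecules, and the last variant brings a barrier of 31.2 kcal/mol at ωB97M-V/def2-TZVP//B3LYP-D3(BJ)/def2-SVP in the gas phase, in free energy (low modes after Grimme, 1 M), above the separated molecules.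

So far the method has stayed fixed. What happens on the same geometries when the method is exchanged? On the geometries optimised at B3LYP-D3(BJ)/def2-SVP, the saddle point's and those of the minima on both sides, the barrier in electronic energy above the separated molecules in the gas phase comes to 8.8 kcal/mol at B3LYP-D3(BJ)/def2-SVP, 15.3 kcal/mol at ωB97X-D/6-311+G(d,p), 12.8 kcal/mol at ωB97X-D/def2-SVP, 17.3 kcal/mol at ωB97X-D/def2-TZVP and 16.4 kcal/mol at ωB97M-V/def2-TZVP. How far does each of the other methods stand from the geometry's own level? With B3LYP-D3(BJ)/def2-SVP as the reference, ωB97X-D/def2-SVP//B3LYP-D3(BJ)/def2-SVP gives a barrier, counted from the separated molecules, that is 4.0 kcal/mol higher, in electronic energy in the gas phase. Next, with B3LYP-D3(BJ)/def2-SVP as the reference, ωB97X-D/6-311+G(d,p)//B3LYP-D3(BJ)/def2-SVP gives a barrier, counted from the separated molecules, that is 6.5 kcal/mol higher, in electronic energy in the gas phase. Then, with B3LYP-D3(BJ)/def2-SVP as the reference, ωB97X-D/def2-TZVP//B3LYP-D3(BJ)/def2-SVP gives a barrier, counted from the separated molecules, that is 8.5 kcal/mol higher, in electronic energy in the gas phase.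

One question remains about the barrier: does a surrounding medium move it? Going from the gas phase to a conductor-like polarizable continuum model of toluene at B3LYP-D3(BJ)/def2-SVP, in electronic energy, moves the barrier, counted from the separated molecules, by 0.2 kcal/mol: the two values count as about the same. Beside this, going from the gas phase to the SMD (solvation model based on density) continuum model of toluene at B3LYP-D3(BJ)/def2-SVP, in electronic energy, moves the barrier, counted from the separated molecules, by 0.2 kcal/mol: the two values count as about the same. Going from the gas phase to a conductor-like polarizable continuum model of acetonitrile at B3LYP-D3(BJ)/def2-SVP, in electronic energy, moves the barrier, counted from the separated molecules, by 0.4 kcal/mol: the two values count as about the same. Beside this again, going from the gas phase to the SMD (solvation model based on density) continuum model of acetonitrile at B3LYP-D3(BJ)/def2-SVP, in electronic energy, moves the barrier, counted from the separated molecules, by 0.7 kcal/mol: the two values count as about the same.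

Where does the step lead? It closes with a reaction energy of -29.4 kcal/mol at B3LYP-D3(BJ)/def2-SVP in the gas phase, in electronic energy, between the minima at the two ends of the path. It also shows a reaction energy of -31.2 kcal/mol at ωB97M-V/def2-TZVP//B3LYP-D3(BJ)/def2-SVP in the gas phase, in electronic energy, between the minima at the two ends of the path.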